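Before any number is quoted, what do the drawn structures say? In `CC(C)[N:3]=[N+:4]=[N-:6]` an isopropyl group sits on N3, and N3, N4 and N6 stand in a row, N4 drawn with a positive and N6 with a negative formal charge. In `C[C:8](C)=[CH2:2]` C8 carries two methyl groups, while C2 is a bare methylene end. The product `CC(C)[N:3]1[N:4]=[N:6][C:8](C)(C)[CH2:2]1` is a ring of five atoms. Two bonds form: N3-C2 is a new bond, and N6-C8 is a new bond. The substituted nitrogen thus meets the methylene end, and the terminal nitrogen meets the carbon with the two methyl groups.

How high is the saddle point of this step? That question has no answer until one knows which energy is meant and from where the count starts. The convention comes first: barriers are counted from the separated molecules; unless something else is named they are given in electronic energy, in the gas phase, at ωB97M-V/def2-TZVP//B3LYP-D3(BJ)/def2-SVP. On those terms the calculation finds a barrier of 21.9 kcal/mol in electronic energy above the separated molecules at ωB97M-V/def2-TZVP//B3LYP-D3(BJ)/def2-SVP in the gas phase.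

What happens to this figure when the vibrations are let in? With the zero-point term the same saddle point shows a barrier of 23.0 kcal/mol in electronic energy with zero-point energy above the separated molecules at ωB97M-V/def2-TZVP//B3LYP-D3(BJ)/def2-SVP in the gas phase. The enthalpy of activation is the difference in heat content between the transition state and its reference, thermal terms included. For this step it comes out as a barrier of 22.4 kcal/mol in enthalpy above the separated molecules at ωB97M-V/def2-TZVP//B3LYP-D3(BJ)/def2-SVP in the gas phase. And the free energy? As computed, going from electronic energy to free energy (harmonic, 1 atm) at B3LYP-D3(BJ)/def2-SVP in the gas phase raises the barrier, counted from the separated molecules, by 13.4 kcal/mol. How are the softest vibrations handled? With the alternative treatment one obtains a barrier of 35.7 kcal/mol in free energy (low modes after Grimme, 1 atm) above the separated molecules at ωB97M-V/def2-TZVP//B3LYP-D3(BJ)/def2-SVP in the gas phase. Which standard state is meant? The other choice yields a barrier of 33.9 kcal/mol in free energy (low modes after Grimme, 1 M) above the separated molecules at ωB97M-V/def2-TZVP//B3LYP-D3(BJ)/def2-SVP in the gas phase.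

One question remains: from where is the count taken? The two partners form a complex ahead of the saddle point, and that complex is a starting point of its own. Counted from it, the optimised structures give a barrier of 24.9 kcal/mol in electronic energy above the complex of the two partners at ωB97M-V/def2-TZVP//B3LYP-D3(BJ)/def2-SVP in the gas phase. The free energy from the same zero is a barrier of 27.5 kcal/mol in free energy (low modes after Grimme, 1 atm) above the complex of the two partners at ωB97M-V/def2-TZVP//B3LYP-D3(BJ)/def2-SVP in the gas phase. How far apart do the two zeros lie at the level of the geometries? There, counted from the complex of the two partners the barrier in electronic energy at B3LYP-D3(BJ)/def2-SVP in the gas phase is 4.4 kcal/mol higher than counted from the separated molecules. The depth of the complex is no sharp number here: in a double-zeta basis close partners borrow each other's basis functions, and that lowers both the complex and the transition state by a few kcal/mol against the separated molecules.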